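`C[CH:9]=O.N[CH:8]=[O:2]`

Start with the ring. Four atoms carry all the change at the saddle point: C9, H9, C8 and O2. I write the partners down. The aldehyde is `C[CH:9]=O`. The amide is `N[CH:8]=[O:2]`. C9 is the aldehyde carbon and H9 is the hydrogen on it. C8 is the amide carbon, drawn with a double bond to O2.

Now the product, `C[C:9](=O)[O:2][CH2:8]N`. I read the bonds one by one. C9-H9 breaks. H9-C8 forms. C9-O2 forms. C8-O2 drops to a single bond. That closes the loop of four: C9 to H9, H9 to C8, C8 to O2, O2 back to C9. The methyl group and the carbonyl oxygen on C9 stay where they are drawn. The amino group stays on C8. The outcome is an ester whose oxygen O2 bears an aminomethyl carbon.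

I need a height for this saddle point, and a convention comes with it. One rule for what comes next: unless something else is named, an energy here is an electronic energy at B3LYP-D3(BJ)/def2-SVP in the gas phase, and a barrier is counted from the separated molecules. The saddle point and the minima on both sides were optimised at that level; the remaining levels are single points on those geometries.

How high is the barrier at the geometry's own level? I find a 47.5 kcal/mol barrier in electronic energy above the separated molecules at B3LYP-D3(BJ)/def2-SVP in the gas phase.

What is the number with the dispersion term left out? The single points give a 50.7 kcal/mol barrier in electronic energy above the separated molecules at B3LYP/def2-SVP//B3LYP-D3(BJ)/def2-SVP in the gas phase. On that term, at B3LYP-D3(BJ)/def2-SVP, in electronic energy, the D3(BJ) dispersion term lowers the barrier, counted from the separated molecules, by 3.3 kcal/mol.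

What does the next level in the series say? Here I get a 50.3 kcal/mol barrier in electronic energy above the separated molecules at M06-2X/def2-TZVP//B3LYP-D3(BJ)/def2-SVP in the gas phase. Against the starting level, in electronic energy in the gas phase, the change from B3LYP-D3(BJ)/def2-SVP to M06-2X/def2-TZVP//B3LYP-D3(BJ)/def2-SVP raises the barrier, counted from the separated molecules, by 2.8 kcal/mol.

One level remains. It yields a 50.7 kcal/mol barrier in electronic energy above the separated molecules at ωB97M-V/def2-TZVP//B3LYP-D3(BJ)/def2-SVP in the gas phase. For this comparison, in electronic energy in the gas phase, the change from B3LYP-D3(BJ)/def2-SVP to ωB97M-V/def2-TZVP//B3LYP-D3(BJ)/def2-SVP raises the barrier, counted from the separated molecules, by 3.2 kcal/mol.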